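In the reaction `C/[N:6]=[N+:5](\C)[N-:4]c1ccccc1Cl.Br[C:1]#[CH:7]>>C[N:6]1[N:5](C)[N:4](c2ccccc2Cl)[CH:7]=[C:1]1Br`, N4 bears a 2-chlorophenyl group, N5 and N6 each bear a methyl group, C1 bears bromine and C7 bears hydrogen. As drawn, N4 carries the formal negative charge and N5 the formal positive charge. The second member, `C/[N:6]=[N+:5](\C)[N-:4]C(=O)C(F)(F)F.Br[C:1]#[CH:7]>>C[N:6]1[N:5](C)[N:4](C(=O)C(F)(F)F)[CH:7]=[C:1]1Br`, has a trifluoroacetyl group on N4 and is the same everywhere else. The varied group sits directly on an atom that gains a bond: N4-C7 forms at that atom, N6-C1 forms at the other end of the nitrogen chain, and the reacting atoms form a ring of five atoms.

The forecaster reasoned that N4 would act as the nucleophilic end of the dipole. The forecaster argued that a trifluoroacetyl group would pull charge from N4 into its carbonyl and would make the dipole much less nucleophilic. The forecaster reasoned that this delocalisation would be largely lost on forming the bond to C7, and that the reactant would gain a stabilisation that the transition state would lack. The 2-chlorophenyl group was thought to draw charge from N4 far more weakly, and its ortho chlorine was expected to twist the ring and limit the delocalisation. The forecaster concluded that the 2-chlorophenyl member would have the lower barrier by a clear margin.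

Barriers are counted from the separated molecules; unless something else is named they are given in electronic energy, in the gas phase, at ωB97M-V/def2-TZVP//B3LYP-D3(BJ)/def2-SVP. The blind forecast that the 2-chlorophenyl member would have the lower barrier does not hold: the barrier in electronic energy above the separated molecules at ωB97M-V/def2-TZVP//B3LYP-D3(BJ)/def2-SVP in the gas phase for the 2-chlorophenyl member, 13.3 kcal/mol, is higher than that for the trifluoroacetyl member, 11.9 kcal/mol. As for the size of the gap, the blind forecast of 4.0 kcal/mol for the gap by which the 2-chlorophenyl member would lie below the other, both barriers taken in electronic energy above the separated molecules at ωB97M-V/def2-TZVP//B3LYP-D3(BJ)/def2-SVP in the gas phase, came out 5.4 kcal/mol too large. In the calculation, the barrier in electronic energy above the separated molecules at ωB97M-V/def2-TZVP//B3LYP-D3(BJ)/def2-SVP in the gas phase of the 2-chlorophenyl member lies 1.4 kcal/mol above that of the trifluoroacetyl member.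

The varied group stands on N4. The bond to ask about next is N4-C7. In the optimised structures, N4-C7 at the transition state of the 2-chlorophenyl member, 2.22 Å, is longer than that bond at the transition state of the trifluoroacetyl member, 2.17 Å. At N6, which carries a methyl group in both members, N6-C1 at the transition state of the trifluoroacetyl member, 2.19 Å, is longer than that bond at the transition state of the 2-chlorophenyl member, 2.11 Å. Read within each member, N6-C1 at the transition state of the 2-chlorophenyl member, 2.11 Å, is shorter than N4-C7, 2.22 Å, while N6-C1 at the transition state of the trifluoroacetyl member, 2.19 Å, and N4-C7, 2.17 Å, are about the same.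

By bond order is meant the Wiberg bond order in the IAO basis, at B3LYP-D3(BJ)/def2-SVP. On that measure, the question is how far each new bond has come. N6-C1 and N4-C7 are about equally far along at the transition state of the 2-chlorophenyl member, and N4-C7 and N6-C1 are about equally far along at the transition state of the trifluoroacetyl member. The two members are about the same in the share of its change in bond order that N6-C1 has made and the share of its change in bond order that N4-C7 has made, all at the transition state. The transition state is early in both members.

The step ends in the five-membered rings of `CN1C(Br)=CN(c2ccccc2Cl)N1C` and `CN1C(Br)=CN(C(=O)C(F)(F)F)N1C`, and for these products the reaction energy in electronic energy between the separate, relaxed molecules of the two sides at ωB97M-V/def2-TZVP//B3LYP-D3(BJ)/def2-SVP in the gas phase for the trifluoroacetyl member, -66.3 kcal/mol, is lower than that for the 2-chlorophenyl member, -62.3 kcal/mol. The calculation also holds a second pair of barriers for these members: the barrier in electronic energy above the separated molecules at B3LYP-D3(BJ)/def2-SVP in the gas phase for the trifluoroacetyl member, 5.9 kcal/mol, is lower than that for the 2-chlorophenyl member, 9.1 kcal/mol.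

Does the N6-C1 distance at the transition state go along with the barrier in this pair?

In this pair the lower barrier in electronic energy above the separated molecules at ωB97M-V/def2-TZVP//B3LYP-D3(BJ)/def2-SVP in the gas phase goes with the longer N6-C1 distance at the transition state.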